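On seeing the two structures, the forecaster thought at once of an allyl vinyl sulfide that would rearrange through a cycle of its own atoms. Let me show you what it was looking at. The reactant is `FC(F)(F)O[C:8]([S:9][CH2:7][CH:3]=[CH2:6])=[CH2:1]`, and the product is `FC(F)(F)O[C:8](=[S:9])[CH2:1][CH2:6][CH:3]=[CH2:7]`. Follow the labels with me. S9 joins C8 to the allyl chain of C7, C3 and C6, and C8 also carries the trifluoromethoxy group and the methylene end C1. In the product C1 is bonded to C6, and S9 is no longer bonded to C7. Around them, C8-S9 rises to a double bond, C7-C3 rises to a double bond, C1-C8 drops to a single bond, and C3-C6 drops to a single bond. The six reacting atoms make a ring at the transition state, and the path in question is the boat.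

How did the forecast go on from there? The forecaster reasoned that the boat would pay extra repulsion and should therefore cost more than a chair. It thought that the trifluoromethoxy group would push only weakly into the vinyl sulfide, so that the group should offer scant acceleration. The forecaster argued that the plain allyl fragment would bring no help either. From all this a rather demanding barrier was expected. What of the geometry? The forecaster pictured sulfur as large and soft, so that S9-C7 should stretch easily. It reasoned that the new carbon-carbon bond could then form at a long distance. The forecaster assumed that the two changes would be advanced to a like degree, so it expected a central transition state.

Now to the optimised saddle point, which has a single imaginary frequency of 361i cm-1. You ask where the two carbon ends stand? The structure shows a C1-C6 distance of 2.26 Å at the transition state, against a C1-C6 distance of 1.56 Å at the product end of the path. The blind forecast of 2.30 Å for C1-C6 at the transition state is 0.04 Å longer than the calculated value and counts as a hit. Next look at the sulfur side, where the calculation finds an S9-C7 distance of 2.42 Å, set beside an S9-C7 distance of 1.85 Å at the reactant end of the path. On this bond, the blind forecast of 2.45 Å for S9-C7 at the transition state is 0.03 Å longer than the calculated value and counts as a hit.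

How far along are the bonds? One word on terms: by bond order is meant the Wiberg bond order in the IAO basis, by charge the IAO charge, at B3LYP-D3(BJ)/def2-SVP. At the saddle point C1-C6 stands at 36% of its change in bond order at the transition state, and S9-C7 stands at 57% of its change in bond order. By this measure the two changes are less evenly advanced than the forecaster assumed, with the breaking of S9-C7 ahead. Across the pair, the two forming and breaking bonds have made 46% of their change in bond order on average. As for the place of the saddle point on the path, the blind forecast that the transition state would be central holds: the transition state is central.

That leaves the height of the climb. You need the convention before any energy: what follows is free energy (low modes after Grimme, 1 atm) at PBE0-D3(BJ)/def2-TZVP on geometries from B3LYP-D3(BJ)/def2-SVP in the gas phase wherever nothing else is named, with each barrier counted from the minimum at the reactant end of the path. The product side comes out with a reaction energy of -5.6 kcal/mol in free energy (low modes after Grimme, 1 atm) between the minima at the two ends of the path at PBE0-D3(BJ)/def2-TZVP//B3LYP-D3(BJ)/def2-SVP in the gas phase. How high is the saddle point, then? The computed answer is a 22.7 kcal/mol barrier in free energy (low modes after Grimme, 1 atm) above the minimum at the reactant end of the path at PBE0-D3(BJ)/def2-TZVP//B3LYP-D3(BJ)/def2-SVP in the gas phase. The blind forecast of 30.0 kcal/mol for the barrier in free energy (low modes after Grimme, 1 atm) above the minimum at the reactant end of the path at PBE0-D3(BJ)/def2-TZVP//B3LYP-D3(BJ)/def2-SVP in the gas phase lies 7.3 kcal/mol over the calculated value.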